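`N#Cc1ccc([N:8]=[N+:3]=[N-:9])cc1.C[CH:2]=[CH2:1]>>C[C@H:2]1[N:8](c2ccc(C#N)cc2)[N:3]=[N:9][CH2:1]1`

`N#Cc1ccc([N:8]=[N+:3]=[N-:9])cc1.O=C[CH:2]=[CH2:1]>>N#Cc1ccc([N:8]2[N:3]=[N:9][CH2:1][C@@H:2]2C=O)cc1`

The two reactions shown share their class: either one, taken from left to right as drawn, is a 1,3-dipolar cycloaddition of an azide to an alkene.

One group is all that differs between the two drawings: the group on C2 is methyl in the methyl member and formyl in the formyl member. Left-hand side, both members: two separate molecules. One is the same azide in each case, a benzene ring with a cyano group on one carbon and the azide chain on the para carbon, attached through N8, then N3, then N9. As drawn, N3 carries a formal plus charge and N9 a formal minus charge. The other molecule is the alkene, with the double bond C2-C1; C1 is a methylene end, and C2 bears one hydrogen and the changed group.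

Right-hand side, both members: one molecule, with a ring of five atoms made up of N8, N3, N9, C1 and C2. Two bonds are new: N8-C2 forms and N9-C1 forms. C2-C1 drops to a single bond, and N8-N3 drops to a single bond. The formal charges on N3 and N9 are gone. Every pair of atoms bonded on the left is still bonded on the right, so nothing breaks outright.

The changed group is directly on an atom whose bonds change, on both sides. On the left, that atom is the alkene carbon C2. On the right, it is the ring carbon C2, bonded to N8 and C1. In the formyl member, the oxygen of the group stands two bonds from C2.

The same structures, those optimised in the gas phase, are used in both media; a difference of 1.0 kcal/mol or less is too close to call; above that, the lower reaction energy is the more negative or less positive one; the level B3LYP-D3(BJ)/def2-SVP and electronic energy are common to the four reaction energies; both reaction energies are defined alike: the difference between the separate, relaxed molecules of the two sides, with the left-hand side subtracted.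

Taken in the gas phase, the reaction energy is -29.7 kcal/mol in the methyl member's case and -24.6 kcal/mol in the formyl member's; the two differ by 5.1 kcal/mol, with the methyl member the lower.

In a conductor-like polarizable continuum model of toluene, -31.0 kcal/mol is computed as the reaction energy of the methyl member, -25.2 kcal/mol as that of the formyl member; the difference comes to 5.8 kcal/mol, and the lower value belongs to the methyl member.

Subtracting the methyl member's reaction energy from the formyl member's gives the energy of a formal exchange: the formyl member's reaction forwards, the methyl member's backwards.

From the gas phase to the conductor-like model of toluene, -1.3 kcal/mol is the shift of the methyl member's reaction energy and -0.6 kcal/mol that of the formyl member's; the difference between the two changes by 0.7 kcal/mol, from +5.1 kcal/mol to +5.8 kcal/mol.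

In this class, where 837 pairs of 758 reactions are counted, by size, reaction energies shift by 0.5 kcal/mol in the median and differences change by 0.3 kcal/mol; eight in ten differences change by no more than 0.7 kcal/mol; of 574 pairs with a lower member in the gas phase, that member is still the lower in the conductor-like model of toluene in 541, the other one in none, and the call is too close in 33; the pairs counted for the class include this pair.

If a further pair from the class is to be judged, take the difference as it stands in the gas phase and use that value in the conductor-like model of toluene: eight pairs out of ten stay within 0.7 kcal/mol; the lower member stays the lower in 541 of 574 pairs that can be ranked; for a single reaction energy the median shift is 0.5 kcal/mol: above a difference's 0.3 kcal/mol, yet under twice that; what is measured is the change of medium, not the error of the continuum model.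

The rule, applied to this pair, misses by 0.7 kcal/mol, within the 0.7 kcal/mol allowed; the methyl member stays the lower member, in the gas phase and in the conductor-like model of toluene.

How often such an estimate holds was counted on some computed cases of the class; for further cases it may hold less often.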